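`Fc1ccc([N:3]=[N+:1]=[N-:7])cc1.CO/[CH:5]=[CH:4]/[N+](=O)[O-]`

The bonds to make are N3-C4 and N7-C5, and you can find both in the reaction as drawn: `Fc1ccc([N:3]=[N+:1]=[N-:7])cc1.CO/[CH:5]=[CH:4]/[N+](=O)[O-]>>CO[C@@H:5]1[N:7]=[N:1][N:3](c2ccc(F)cc2)[C@H:4]1[N+](=O)[O-]`. As drawn, from left to right, this step is a 1,3-dipolar cycloaddition of an azide to an alkene.

Take the left-hand side apart with me. The azide is a chain of three nitrogens: N3 carries the fluorinated benzene ring, N1 stands in the middle with a formal plus charge, and N7 at the open end carries a formal minus charge. In the alkene, C4 bears the nitro group, C5 bears the methoxy group, and a double bond joins the two carbons.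

Now follow the labels across the arrow and you see which atom meets which: N3, the nitrogen with the ring, meets C4, the carbon with the nitro group, and N7, the open end, meets C5, the carbon with the methoxy group. Those are the two bonds that form, and the drawing has none that breaks. You must also redraw two others: C4-C5 drops to a single bond, and N3-N1 drops to a single bond. The product holds a five-membered ring. Walk round it and you pass N3, N1, N7, C5 and C4. The fluorinated ring, the nitro group and the methoxy group stand on both sides of the arrow as the same groups.

For what comes next, energies are given in electronic energy at B3LYP-D3(BJ)/def2-SVP in the gas phase and a barrier is counted from the complex of the two partners, unless something else is named. For the bonds, by bond order is meant the Wiberg bond order in the IAO basis.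

Where do N3, C4, N7 and C5 stand as you set out from the reactant end? The calculation finds that at 4% of the stretch of the path in which the bonds change, the electronic energy at B3LYP-D3(BJ)/def2-SVP in the gas phase is 11.0 kcal/mol above the complex of the two partners, with N3-C4 at 2.47 Å (bond order 0.05), N7-C5 at 2.50 Å (0.07).

How high is the pass between the two ends? The calculation gives a 23.3 kcal/mol barrier at B3LYP-D3(BJ)/def2-SVP in the gas phase, in electronic energy, above the complex of the two partners, and beside it stands a 26.9 kcal/mol barrier at ωB97M-V/def2-TZVP//B3LYP-D3(BJ)/def2-SVP in the gas phase, in electronic energy, above the complex of the two partners.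

And where does the transition state lie? 47% of the stretch of the path in which the bonds change lies before the transition state, and judged by how far the bond changes have come, the transition state is early.

Where do N3-C4 and N7-C5 stand beyond the transition state? In the calculation, at 77% of the stretch of the path in which the bonds change, the electronic energy at B3LYP-D3(BJ)/def2-SVP in the gas phase is 10.5 kcal/mol above the complex of the two partners, with N3-C4 at 1.79 Å (bond order 0.73), N7-C5 at 1.70 Å (0.78).

Mind this: the point at 77% of that stretch is not the path's end: its energy stands 26.5 kcal/mol above the minimum at the product end of the path. The whole step has a reaction energy of -16.0 kcal/mol at B3LYP-D3(BJ)/def2-SVP in the gas phase, in electronic energy, between the minima at the two ends of the path.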